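`Fc1c(F)c(F)c([C:9]2([N+:2](=[O:7])[O-:3])CC[CH2:5]2)c(F)c1F`

The two reactants differ in one group, the substituent on C9: pentafluorophenyl in `Fc1c(F)c(F)c([C:9]2([N+:2](=[O:7])[O-:3])CC[CH2:5]2)c(F)c1F` and cyclobutyl in `C1CC([C:9]2([N+:2](=[O:7])[O-:3])CC[CH2:5]2)C1`. Everything else is common to both: a four-membered carbon ring in which C9 also bears the nitro group, with N2 joined to O3 and O7, while C5, the ring neighbour of C9, bears H5. The step as drawn for the pentafluorophenyl member is `Fc1c(F)c(F)c([C:9]2([N+:2](=[O:7])[O-:3])CC[CH2:5]2)c(F)c1F>>[O:7]=[N:2][OH:3].Fc1c(F)c(F)c([C:9]2=[CH:5]CC2)c(F)c1F`. In this step H5-O3 forms, H5-C5 breaks and C9-N2 breaks, and C5-C9 rises to a double bond. The varied group stands on an atom that loses a bond: C9 gives up N2, and its neighbour C5 gives up H5. How high is the barrier in each member? What does each transition state look like, bond by bond? Where does each step end?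

The setting, unless another is named: electronic energy, ωB97M-V/def2-TZVP//B3LYP-D3(BJ)/def2-SVP, the gas phase, with a barrier measured from the reactant at its lowest located minimum. Going from the pentafluorophenyl member to the cyclobutyl member raises the barrier in electronic energy above the reactant at its lowest located minimum at ωB97M-V/def2-TZVP//B3LYP-D3(BJ)/def2-SVP in the gas phase by 3.0 kcal/mol, from 46.5 kcal/mol to 49.5 kcal/mol.

How far has each bond come at these saddle points? The bond orders are of Wiberg's kind, in the IAO basis and the charges are IAO charges, at B3LYP-D3(BJ)/def2-SVP. The group stands on C9. The next bond to ask about is C9-N2, the one attached to that atom. At the transition state of the pentafluorophenyl member, C9-N2 is further along than H5-C5, and at the transition state of the pentafluorophenyl member, H5-O3 is less advanced than C9-N2. In the cyclobutyl member the question turns to the two bonds at H5: at the transition state of the cyclobutyl member, H5-C5 and H5-O3 are about equally far along. Where does each saddle point lie along the path? The transition state is late in both members. Several further measures can be set side by side: the two members are about the same in the mean share of their change in bond order that the three forming and breaking bonds have made, the charge on H5, the charge on N2, the charge on O3 and the synchronicity, all at the transition state. The carbon bearing the varied group has its own comparison: the charge on C9 at the transition state of the cyclobutyl member, 0.15 e, is more positive than that at the transition state of the pentafluorophenyl member, 0.12 e. The ring neighbour C5 carries -0.28 e on C5 at the transition state of the pentafluorophenyl member, beside -0.30 e on C5 at the transition state of the cyclobutyl member.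

The path ends at separate product molecules: `Fc1c(F)c(F)c(C2=CCC2)c(F)c1F` with `O=NO` for the pentafluorophenyl member, and `C1=C(C2CCC2)CC1` with the same partner for the cyclobutyl member. For these two ends, the reaction energy in electronic energy between the separate, relaxed molecules of the two sides at ωB97M-V/def2-TZVP//B3LYP-D3(BJ)/def2-SVP in the gas phase for the pentafluorophenyl member, 19.3 kcal/mol, is lower than that for the cyclobutyl member, 27.0 kcal/mol. The barrier read at the level of the geometries gives the final comparison: the barrier in electronic energy above the reactant at its lowest located minimum at B3LYP-D3(BJ)/def2-SVP in the gas phase for the cyclobutyl member, 46.9 kcal/mol, is higher than that for the pentafluorophenyl member, 42.0 kcal/mol.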